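`CC[C@H:6](COC(C)=O)[C:8](=O)[N:4]=[N+:2]=[N-:7]`

C8 is a carbonyl carbon with two neighbours besides its oxygen: C6 on one side and, on the other, N4, the end of a chain of three nitrogens, N4, N2 and N7, with a formal positive charge on N2 and a formal negative charge on N7. C6 is a stereocentre that carries one hydrogen, an ethyl group and a methylene group bonded to the oxygen of an acetate ester. The step as drawn is `CC[C@H:6](COC(C)=O)[C:8](=O)[N:4]=[N+:2]=[N-:7]>>CC[C@H:6](COC(C)=O)[N:4]=[C:8]=O.[N:2]#[N:7]`. The step drawn here, read from left to right, is a Curtius rearrangement.

Reading the two sides against each other, C6-N4 forms, and C6-C8 and N4-N2 break. C8-N4 rises to a double bond, and N2 and N7 leave as a molecule of nitrogen. The ethyl group, the hydrogen and the ester-bearing methylene stay on C6, which ends up bonded to N4. C8 ends with double bonds to N4 and to its oxygen.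

The saddle point of this step and the minima on both sides were optimised at B3LYP-D3(BJ)/def2-SVP in gas phase; every other level here is a single point on those geometries. How high is the barrier at the geometry's own level? What does each of the other levels do to that number? And what reaction energy does each level give for the step? Barriers are counted from the reactant at its lowest located minimum; unless something else is named they are given in electronic energy, in the gas phase, at B3LYP-D3(BJ)/def2-SVP.

Three single-point levels stand beside the geometry's own. With the basis set alone changed, set against B3LYP-D3(BJ)/def2-SVP, B3LYP-D3(BJ)/6-31G(d)//B3LYP-D3(BJ)/def2-SVP lowers the barrier, counted from the reactant at its lowest located minimum, by 4.9 kcal/mol, both in electronic energy in the gas phase. With another functional and another basis set, set against B3LYP-D3(BJ)/def2-SVP, M06-2X/6-311+G(d,p)//B3LYP-D3(BJ)/def2-SVP lowers the barrier, counted from the reactant at its lowest located minimum, by 5.3 kcal/mol, both in electronic energy in the gas phase. With the basis set changed once again, set against B3LYP-D3(BJ)/def2-SVP, M06-2X/def2-TZVP//B3LYP-D3(BJ)/def2-SVP lowers the barrier, counted from the reactant at its lowest located minimum, by 4.1 kcal/mol, both in electronic energy in the gas phase. For the heights themselves, on the geometries optimised at B3LYP-D3(BJ)/def2-SVP, the saddle point's and those of the minima on both sides, the barrier in electronic energy above the reactant at its lowest located minimum in the gas phase comes to 35.2 kcal/mol at B3LYP-D3(BJ)/def2-SVP, 30.3 kcal/mol at B3LYP-D3(BJ)/6-31G(d), 29.9 kcal/mol at M06-2X/6-311+G(d,p) and 31.1 kcal/mol at M06-2X/def2-TZVP.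

Now the reaction energies, taken in the same order of levels. Between the two sides of the step the calculation arrives at a reaction energy of -45.4 kcal/mol in electronic energy between the separate, relaxed molecules of the two sides at B3LYP-D3(BJ)/def2-SVP in the gas phase. Next stands a reaction energy of -46.4 kcal/mol in electronic energy between the separate, relaxed molecules of the two sides at B3LYP-D3(BJ)/6-31G(d)//B3LYP-D3(BJ)/def2-SVP in the gas phase. The third entry is a reaction energy of -54.2 kcal/mol in electronic energy between the separate, relaxed molecules of the two sides at M06-2X/6-311+G(d,p)//B3LYP-D3(BJ)/def2-SVP in the gas phase. The series closes with a reaction energy of -53.6 kcal/mol in electronic energy between the separate, relaxed molecules of the two sides at M06-2X/def2-TZVP//B3LYP-D3(BJ)/def2-SVP in the gas phase.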